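How can one saddle point carry several barriers, and which number is meant when somebody says "the barrier" of this step?

Begin with the ring of atoms in which the bonds change: in `Cl/[CH:9]=[CH:4]\[CH:3]=[CH2:2].O=C1C=C(Cl)C(=O)[CH:6]=[CH:8]1>>O=C1C=C(Cl)C(=O)[C@H:6]2[C@@H:9](Cl)[CH:4]=[CH:3][CH2:2][C@@H:8]12` the reacting atoms C2, C3, C4, C9, C6 and C8 form a ring of six. As drawn, from left to right, this step is a Diels-Alder reaction. Read the two sides against each other. The chain carries its chlorine on C9, and its ends, C2 and C9, reach over to C8 and C6 of the other ring. C2-C8 and C9-C6 are the two new bonds. In the same step, C3-C4 rises to a double bond, while C2-C3, C4-C9 and C8-C6 each drop to a single bond. In the calculation, the transition state of this step is exo.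

That saddle point is one structure, and your question comes down to three others. From which zero is the climb counted? How does the number move when the method changes on the same structures? And does a continuum around the molecules move it?

Start with the convention: unless something else is named, an energy here is an electronic energy at ωB97M-V/def2-TZVP on geometries from B3LYP-D3(BJ)/def2-SVP in the gas phase, and a barrier is counted from the separated molecules. For the step above, the calculation arrives at a barrier of 22.0 kcal/mol in electronic energy above the separated molecules at ωB97M-V/def2-TZVP//B3LYP-D3(BJ)/def2-SVP in the gas phase.

Now the zero. The two partners also form a complex, and this minimum at the reactant end of the path is a starting point of its own. Counted from there, the step has a barrier of 25.4 kcal/mol in electronic energy above the complex of the two partners at ωB97M-V/def2-TZVP//B3LYP-D3(BJ)/def2-SVP in the gas phase. The method of the geometries offers the same comparison of the two zeros. Counted from the complex of the two partners the barrier in electronic energy at B3LYP-D3(BJ)/def2-SVP in the gas phase is 6.5 kcal/mol higher than counted from the separated molecules. Keep basis-set superposition in mind: with a double-zeta basis, partners that sit close use each other's basis functions, so the complex and the saddle point both come out a few kcal/mol too low relative to the separated molecules.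

Turn next to the method, and keep every structure as it stands. Keeping the structures of the saddle point and of the minima on both sides as B3LYP-D3(BJ)/def2-SVP gave them, the barrier in electronic energy above the separated molecules in the gas phase is 14.4 kcal/mol at B3LYP-D3(BJ)/def2-SVP, 18.6 kcal/mol at M06-2X/6-31G(d), 21.9 kcal/mol at ωB97X-D/6-311+G(d,p), 24.4 kcal/mol at ωB97X-D/def2-TZVP and 22.0 kcal/mol at ωB97M-V/def2-TZVP. Each of these can also be set against the method of the geometries. In electronic energy in the gas phase, the change from B3LYP-D3(BJ)/def2-SVP to M06-2X/6-31G(d)//B3LYP-D3(BJ)/def2-SVP raises the barrier, counted from the separated molecules, by 4.2 kcal/mol. Next, in electronic energy in the gas phase, the change from B3LYP-D3(BJ)/def2-SVP to ωB97X-D/6-311+G(d,p)//B3LYP-D3(BJ)/def2-SVP raises the barrier, counted from the separated molecules, by 7.5 kcal/mol. Then, in electronic energy in the gas phase, the change from B3LYP-D3(BJ)/def2-SVP to ωB97X-D/def2-TZVP//B3LYP-D3(BJ)/def2-SVP raises the barrier, counted from the separated molecules, by 10.0 kcal/mol.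

The continuum models come last, two for each of two solvents. Going from the gas phase to a conductor-like polarizable continuum model of acetonitrile at B3LYP-D3(BJ)/def2-SVP, in electronic energy, moves the barrier, counted from the separated molecules, by 0.0 kcal/mol, which counts as about the same, and going from the gas phase to the SMD (solvation model based on density) continuum model of acetonitrile at B3LYP-D3(BJ)/def2-SVP, in electronic energy, moves the barrier, counted from the separated molecules, by 0.4 kcal/mol, which counts as about the same. In the same way, going from the gas phase to a conductor-like polarizable continuum model of toluene at B3LYP-D3(BJ)/def2-SVP, in electronic energy, moves the barrier, counted from the separated molecules, by 0.0 kcal/mol, which counts as about the same, and going from the gas phase to the SMD (solvation model based on density) continuum model of toluene at B3LYP-D3(BJ)/def2-SVP, in electronic energy, moves the barrier, counted from the separated molecules, by 0.8 kcal/mol, which counts as about the same.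

So when you quote a barrier, name its zero, its method and its medium with it. Where does the step lead? It ends at the bicyclic product `O=C1C(Cl)=CC(=O)[C@@H]2CC=C[C@H](Cl)[C@H]12`. The path closes with a reaction energy in electronic energy between the minima at the two ends of the path at B3LYP-D3(BJ)/def2-SVP in the gas phase that comes to -36.4 kcal/mol. It also has a reaction energy in electronic energy between the minima at the two ends of the path at ωB97M-V/def2-TZVP//B3LYP-D3(BJ)/def2-SVP in the gas phase that comes to -40.1 kcal/mol.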